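A: Here is the step: `C([C@](O)(C)C(N(C[CH:4]=[CH2:9])c1c(Cl)cc(c[c:5]1)N(S(c1c(Cl)cccc1)(=O)=O)CC1CC1)=O)(F)(F)F>>c1ccc(c(S(=O)(N(CC2CC2)c2c[c:5]3[C@@H:4]([CH2:9])CN(C(=O)[C@@](O)(C)C(F)(F)F)c3c(Cl)c2)=O)c1)Cl`. C4-C5 has to form and C9-C4 drops to a single bond; as drawn, nothing has to break.

B: What sits on those atoms?

A: C5 is the radical carbon of the aryl ring, and the ring carbon beside it bears the amide nitrogen. C4 is the inner alkene carbon, joined to the methylene group on that nitrogen. C9 is the terminal methylene carbon, and in the product it carries the unpaired electron.

A: The change drawn is an attack of an aryl radical on an allyl group that closes a five-membered ring.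

B: The aryl ring also bears a chlorine and a sulfonamide nitrogen. Does either sit on a reacting atom?

A: Neither sits on C4 or C5. What they contribute to this step remains an open question.

B: How far apart are C4 and C5 at the saddle, and how much has the double bond stretched there?

A: The computed structure shows C4-C5 measuring 2.29 Å at the saddle, with C9-C4 measuring 1.35 Å in the transition structure.

B: And the neighbouring pictures?

A: The reactant has C9-C4 at 1.32 Å at the start of the path. The product has C4-C5 measuring 1.52 Å at the product end of the path, with C9-C4 at 1.48 Å at the path's product end.

B: How high does the barrier lie?

A: For the energies, barriers count from the minimum on the reactant side, in gas-phase electronic energy. The neural network potential OrbMol v2 gave the energies and coordinates. The calculation shows a barrier of 4.7 kcal/mol. The barrier rests on a single initial conformer.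

B: Where does the step finish?

A: The product lies at a -32.7 kcal/mol reaction energy, between the two end minima. The potential was trained to match ωB97M-V with def2-TZVPD.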